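I start with what stays the same on both sides: the sulfone ring, the acyl guanidine arm and the tosyl group. Here are the ketone and the ruthenium hydride: `Cc1cc2c(cc1C(=O)N=C(N)[NH2:1])S(=O)(=O)C(C)(C)[C:7]2=[O:4].[RuH:6]<-1<-2<-3<-4<-56(<-[NH2:8]CC[N]6S(c6ccc(cc6)C)(=O)=[O:3])<-[cH]6[cH]5[cH]1[cH]4[cH]3[cH]26>>Cc1cc2c(cc1C(=O)N=C(N)[NH2:1])S(=O)(=O)C(C)(C)[C@H:7]2[OH:4].[Ru:6]1<-2<-3<-4<-5<-6([N](CC[NH:8]1)S(c1ccc(C)cc1)(=O)=[O:3])<-[cH]1[cH]6[cH]2[cH]3[cH]4[cH]15`

The step is the reduction of a carbonyl group by a ruthenium hydride and the amine bound beside it. The ligands on Ru6 at the start include benzene and a tosylated ethylenediamine. I see H6 and N8 on Ru6, and H8 on N8. C7-O4 is the ketone, inside the sulfone ring. H1 belongs to the guanidine arm, O3 to the tosyl group. OrbMol v2 (a neural network potential) yielded the energies and structures. In the drawing C7-H6 and O4-H8 form while Ru6-H6 and N8-H8 break. The two molecules lie together as a single complex at the start and at the end.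

The forecaster had the drawing, the kind of step, the method and a note on the starting form, and no number. The forecaster took H6 as hydridic and H8 as acidic, and it expected a concerted but uneven transfer, with the proton following the hydride. It judged the ketone electron-poor, which favoured an early, loose saddle point and a lower intrinsic barrier. Against this, it weighed the methyl groups beside C7, which hindered the hydride, and the lost contact between aryl hydrogens and the benzene ligand. It reasoned that a hydrogen bond from H1 to O3 left a well-bound start and raised the barrier counted from there. It judged the new amido centre and the new alcohol roughly balanced, with the activated ketone tipping the sum downhill. It expected Ru6-H6 only modestly stretched at the saddle point and C7-H6 still long.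

Now I read the calculated geometry. Ru6-H6 reads 1.96 Å at the transition state, and C7-H6 is 1.21 Å in the transition structure. The guess for Ru6-H6 in the transition state, 1.73 Å, was 0.23 Å too short. The guess for C7-H6 at the transition state, 1.55 Å, ended up 0.34 Å too long. N8-H8 is 1.16 Å at the saddle point, and O4-H8 stands at 1.36 Å at the transition state. The hydride still bridges metal and carbon at the transition state, nearer to carbon, while the proton is on the move. Ru6-N8 measures 2.09 Å in the transition state, and O4-C7 is 1.32 Å in the transition structure. The angle Ru6-H6-C7 measures 150° at the saddle point, and at the transition state the angle N8-H8-O4 comes to 166°. In the arrangement computed, the aromatic ring on C7 points away from the ring ligand of Ru6. The contact H1···O3 goes from 1.9 Å at the start to 2.3 Å at the transition state and to 2.2 Å at the end. Bond lengths at the start and the end are left out, as too few were checked. The path runs through to the alcohol, and it is less sure that no ion pair, with the hydride alone moved, lies on the way behind a saddle point of its own.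

OrbMol v2 imitates ωB97M-V/def2-TZVPD, and a small network trained at that level on like steps corrected the electronic energies. I take the energies now. The scale is gas-phase electronic energy, from the starting form. I find a saddle point 15.9 kcal/mol above the start. One arrangement and conformer of the partners was followed, and a lower one is not ruled out. Counted from the start, the final form is 5.8 kcal/mol higher, and I count 10.1 kcal/mol for the reverse step. For the barrier the forecast came to 8.0 kcal/mol, 7.9 kcal/mol too low. For end minus start the forecast was -3.0 kcal/mol, 8.8 kcal/mol too low. Zero-point energy is not part of the electronic energies, and a hydrogen moves in this step. Just this step of the cycle was computed.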